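The problem as set: for the step `O=[C:3](N[NH:8][CH3:7])[NH:1]O>>O[NH:1][CH3:7].O=[C:3]1N[NH:8]1`, how high is the barrier, and where between the two sides does the saddle point stand? The convention of the answer is fixed as follows: energies are given in electronic energy at B3LYP-D3/TZVP in the gas phase, unless something else is named, and a barrier is counted from the reactant as the data set optimised it on its own. The energies are the RGD1 data set's own, at B3LYP-D3/TZVP; the set assigned the saddle point to this reaction with a trained classifier and reports no path followed from it at a DFT level; bond orders and charges are ours, at B3LYP-D3(BJ)/def2-SVP on the data set's geometries.

The solution begins with the drawn structures. In the reactant `[CH3:7][NH:8]N[C:3](=O)[NH:1]O` the carbonyl carbon C3 carries two nitrogens: N1, which bears the hydroxyl group, and an unlabelled nitrogen that is bonded in turn to N8. N8 bears the methyl carbon C7. On the product side stand two molecules, `[CH3:7][NH:1]O` and `O=[C:3]1N[NH:8]1`. Comparing the drawings, four bonds change. C7-N8 breaks and C7-N1 forms, so the methyl group changes its nitrogen. N1-C3 breaks and N8-C3 forms, which closes a ring of three atoms made of C3, N8 and the unlabelled nitrogen. The four reacting atoms C7, N8, C3 and N1 form a ring of four atoms at the transition state.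

What height would one assign to such a saddle point from the drawings alone? The forecaster reasoned that a methyl carbon held between two nitrogens would have two long and weak partial bonds, and it reasoned that this should be costly. The forecaster argued that closing a small ring beside a carbonyl group would add to the cost. It thought that the hydroxyl and carbonyl groups would offer no compensation. It also expected products less stable than the reactant, which should push the saddle point up further. The calculation gives a barrier of 108.4 kcal/mol in electronic energy at B3LYP-D3/TZVP in the gas phase (above the reactant as the data set optimised it on its own). On the height, the blind forecast of 72.0 kcal/mol for the barrier in electronic energy at B3LYP-D3/TZVP in the gas phase (above the reactant as the data set optimised it on its own) came out 36.4 kcal/mol too low. For the balance of the two sides the calculation gives a reaction energy of 51.1 kcal/mol in electronic energy at B3LYP-D3/TZVP in the gas phase (between the molecules of the two sides, each as the data set optimised it on its own). For the back reaction it gives a reverse barrier of 57.3 kcal/mol in electronic energy at B3LYP-D3/TZVP in the gas phase (above the separate products, each as the data set optimised it on its own).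

The next question is the geometry at the saddle point. The forecaster pictured the methyl carbon roughly equidistant from the two nitrogens, so that C7-N8 should be strongly stretched. The forecaster held that N1-C3 would be only partly broken, and it expected this bond to be stretched to a smaller distance than C7-N8. The calculated structure has C7-N1 at 2.16 Å and N8-C3 at 1.49 Å and C7-N8 at 2.19 Å and N1-C3 at 1.52 Å at the transition state. On the methyl bond that breaks, the forecast of 2.08 Å for C7-N8 came out 0.11 Å too short, which counts as a hit. On the bond to the carbonyl carbon, the forecast of 1.95 Å for N1-C3 came out 0.43 Å too long.

How far has each bond come? A word on definitions is needed here: bond orders are Wiberg bond orders in the IAO basis and charges are IAO charges, at B3LYP-D3(BJ)/def2-SVP on the data set's geometries. For the two bonds at the methyl carbon, C7-N8 has made 62% of its change in bond order at the transition state, and C7-N1 has made 41% of its change in bond order. For the two bonds at the carbonyl carbon, N8-C3 has made 76% of its change in bond order, and N1-C3 has made 28% of its change in bond order. Within the breaking pair, the bond order of N1-C3 at the transition state, 0.82, is larger than that of C7-N8, 0.39. Within the forming pair, the bond order of N8-C3 at the transition state, 0.77, is larger than that of C7-N1, 0.42. Over the whole set, on average the four forming and breaking bonds stand at 51% of their change in bond order at the transition state, and the saddle point is central.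

In short: a barrier of 108.4 kcal/mol in electronic energy at B3LYP-D3/TZVP in the gas phase (above the reactant as the data set optimised it on its own); a central transition state.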